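Start with the bonds that have to be made and broken in `CC(=O)[N-:9]/[N+:8](C)=[N:1]/C.C[Se][CH:4]=[CH2:6]>>C[Se][C@@H:4]1[N:1](C)[N:8](C)[N:9](C(C)=O)[CH2:6]1`, going by the atom labels. The step drawn here, read from left to right, is a 1,3-dipolar cycloaddition of an azimine to an alkene. Two bonds form: N1-C4 and N9-C6. Of the double bonds drawn, N1-N8 drops to a single bond and C4-C6 drops to a single bond. The azimine is a chain of three nitrogens. N9 at one end carries the formal negative charge and an acetyl group, attached through the carbonyl carbon. N8 in the middle carries the formal positive charge and a methyl group. N1 at the other end carries a methyl group and is double-bonded to N8. The new bonds to carbon therefore sit at the two ends of the chain, N1 and N9. The alkene is methyl vinyl selenide. C4 is its substituted end, with one hydrogen and the selenium, which in turn bears a methyl group. C6 is its unsubstituted end, a methylene. The pairing as drawn puts the methyl-bearing N1 on the selenium-bearing C4 and the acetyl-bearing N9 on the methylene C6. New in the product is a saturated five-membered ring of C4, N1, N8, N9 and C6, three nitrogens in a row closed by two carbons, with the formal charges gone. C4 is now a stereocentre, drawn as a single configuration, and it keeps the selenium and its hydrogen. Geometries from B3LYP-D3(BJ)/def2-SVP; on them electronic energies in the gas phase, barriers from the separated molecules. At M06-2X/def2-TZVP this step's barrier is 13.3 kcal/mol, at ωB97M-V/def2-TZVP 12.6 kcal/mol: a move by -0.7 kcal/mol. Among the 154 steps of its class computed alike the median move is -0.6 kcal/mol; between -1.4 kcal/mol and +0.2 kcal/mol lie eight of ten: this step lies inside that span. Add the class's median to a barrier at M06-2X/def2-TZVP: in eight of ten or more of these steps the sum lay within 0.8 kcal/mol of the barrier at ωB97M-V/def2-TZVP; on a next step of the class allow for as much. For this step the sum is 12.7 kcal/mol and the barrier at ωB97M-V/def2-TZVP 12.6 kcal/mol: 0.1 kcal/mol apart, within the allowance.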